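What actually happens at the reacting atoms of this step, and what margin should I keep on its barrier for a further reaction of the same kind?

Start with the groups, which you can read straight from the drawing, `C[C:4](C(=[OH+])[C:1](C)=[CH2:5])=[CH2:7]>>C[C+:4]1C(O)=[C:1](C)[CH2:5][CH2:7]1`: C4 and C1 each carry a methyl group, and each of them is bonded to the same central carbon, the one that bears the oxygen.

The step drawn here, read from left to right, is a Nazarov cyclisation.

Now look at the left side alone, `C[C:4](C(=[OH+])[C:1](C)=[CH2:5])=[CH2:7]`. It is one open chain of five carbons with two methyl branches, and it is symmetric as drawn. The central carbon holds a protonated carbonyl group: the oxygen carries a hydrogen and the formal positive charge of the molecule. On either side of that carbon stands an alkene. C4 is doubly bonded to the methylene end C7, and C1 is doubly bonded to the methylene end C5. C5 and C7 each bear two hydrogens and no other group.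

Now the changes. The new bond C7-C5 forms and joins the two methylene ends of the chain. C7-C4 drops to a single bond, and C1-C5 drops to a single bond. No bond breaks as the step is drawn.

The product, `C[C+:4]1C(O)=[C:1](C)[CH2:5][CH2:7]1`, is a five-membered ring made only of carbon atoms. In it the central carbon bears a hydroxyl group and a double bond to C1, which keeps its methyl group, and the formal positive charge stands on C4, which keeps its methyl group too.

B3LYP-D3(BJ)/def2-SVP, gas phase, for energies, geometries and harmonic frequencies alike; in this class one molecule passes through the saddle point, and both barriers count from the reactant at its lowest located minimum. Added here is the change in zero-point energy, the energy that a molecule's vibrations keep even at absolute zero. The barrier goes from 11.6 kcal/mol in electronic energy to 10.6 kcal/mol with zero-point energy: by -1.0 kcal/mol. In the 133 reactions counted for this class the median correction is -0.8 kcal/mol, four in five from -1.0 kcal/mol to -0.5 kcal/mol. Taking 0.8 kcal/mol off the electronic barrier of each of these reactions gave the one with zero-point energy to within 0.3 kcal/mol in at least four cases in five: the margin to keep. Here: 10.8 kcal/mol with the median correction, 10.6 kcal/mol by the calculation: 0.2 kcal/mol apart, inside the margin.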